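`O=c1o[cH:6][cH:5][cH:7][c:3]1Cl.C1CC1[C:9]#[CH:2]`

Reading outward from the reacting carbons, chlorine sits on C3 of the pyrone, with the ring carbonyl carbon bonded right beside it, and the ring oxygen sits on C6, which carries a hydrogen; on the alkyne, a cyclopropyl group sits on C9, and C2 is the terminal carbon with its hydrogen: `O=c1o[cH:6][cH:5][cH:7][c:3]1Cl.C1CC1[C:9]#[CH:2]>>O=C1O[C@H:6]2[CH:5]=[CH:7][C@:3]1(Cl)[CH:2]=[C:9]2C1CC1`. The step drawn here, read from left to right, is a Diels-Alder reaction of a 2-pyrone with an alkyne. The pyrone is a six-membered ring with an ester group built into it. Its remaining carbons run in a chain from C3 through C7 and C5 to C6, with double bonds drawn at C3-C7 and C5-C6. Two bonds form, C3-C2 and C6-C9, and the two alkyne carbons then bridge C3 and C6. C3-C7 drops to a single bond, as does C5-C6, while C7-C5 rises to a double bond. The triple bond C2-C9 becomes a double bond. In the product, C3 and C6 are the bridgeheads of a bicyclic skeleton, joined by three bridges of two atoms each: the ester group, C7-C5 and C2-C9. The structures are the gas-phase ones throughout, and a solvent model is laid on them in single-point calculations; the level is B3LYP-D3(BJ)/def2-SVP throughout, and the kind of energy is electronic; the zero of every barrier is the separated molecules. This step's barrier stands at 18.3 kcal/mol in the gas phase and at 19.9 kcal/mol in a conductor-like polarizable continuum model of acetonitrile: the change of medium shifts the barrier by +1.6 kcal/mol. In the class as counted, 389 steps, a median shift of +1.3 kcal/mol is found, and a span of +0.4 kcal/mol to +2.2 kcal/mol for eight of ten; this step belongs to those counted and lies within that span. As for a further step of this class, its barrier in the gas phase plus 1.3 kcal/mol stands for the one in the conductor-like model of acetonitrile, the margin being 0.9 kcal/mol (so far does the span reach from its median); such a margin leaves the continuum model's own error aside; at 0.9 kcal/mol the margin is over half of the median's 1.3 kcal/mol: the rule says which way the barrier shifts rather than how far. With this step's own numbers the rule reads 18.3 kcal/mol plus 1.3 kcal/mol, or 19.6 kcal/mol; in the conductor-like model of acetonitrile the calculation finds 19.9 kcal/mol, a distance of 0.3 kcal/mol, inside the margin; without the 1.3 kcal/mol of the rule the gap is 1.6 kcal/mol.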